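One bond has to be made and two have to be broken, all between named atoms of this drawing: `C[N+:1](C)([CH2:5][CH3:7])[CH-:8]CC#N>>[CH2:7]=[CH2:5].C[N:1](C)[CH2:8]CC#N`. As drawn, from left to right, this step is an alpha',beta elimination of a free ammonium ylide over five centres, the ylide carbon taking the beta hydrogen, giving an alkene and a tertiary amine.

The new bond is H7-C8, joining that hydrogen to the negatively charged carbon. H7-C7 breaks, and C5-N1 breaks. C7-C5, drawn single on the left, rises to a double bond. The left side is one molecule, `[CH3:7][CH2:5][N+:1](C)(C)[CH-:8]CC#N`, with a formal plus charge on N1 and a formal minus charge on C8, and its net charge is zero. N1 carries two methyl groups and an ethyl group; C5 is the ethyl carbon bonded to N1, and C7 is the methyl end that carries H7. C8 has one hydrogen of its own and a cyanomethyl group. The right side is two uncharged molecules. `[CH2:7]=[CH2:5]` is ethene, built from C5 and C7, each a methylene carbon. `C[N:1](C)[CH2:8]CC#N` is the tertiary amine, with N1 uncharged and C8 a methylene carbon that carries H7 beside the cyanomethyl group.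

Geometries, harmonic frequencies and energies are all computed at B3LYP-D3(BJ)/def2-SVP in the gas phase; for both reaction energies the reactant side's energy is taken off the product side's: a difference between the separate, relaxed molecules of the two sides; throughout this class one molecule becomes two; 298.15 K, every species an ideal gas at 1 atm. This step has an electronic reaction energy of -31.7 kcal/mol; in free energy it stands at -47.1 kcal/mol: a correction of -15.4 kcal/mol. By itself the entropy term is -13.0 kcal/mol: each of the two products has translation and rotation of its own, where the one reactant had a single share; the rest of the correction, -2.4 kcal/mol, is zero-point energy and thermal enthalpy. Leaving the class aside and counting all 8,144 computed steps in which one molecule becomes two, none larger than 24 non-hydrogen atoms, -15.1 kcal/mol is the median correction, and from -17.1 kcal/mol to -13.3 kcal/mol lie four in five; so a step of no known class is estimated by its electronic reaction energy less 15.1 kcal/mol, with 2.0 kcal/mol as the margin. That margin comes from the steps counted, most of which lose a small molecule, and does not hold for every class: many steps that split a molecule take off about 18 kcal/mol. The 34 steps counted for this class have their median correction at -14.8 kcal/mol, and four in five of the corrections lie between -15.4 kcal/mol and -14.6 kcal/mol; the step told here stands at the lower end of that range. On a further step of the class the estimate of the reaction energy in free energy is its electronic reaction energy less 14.8 kcal/mol, give or take 0.6 kcal/mol, that range's farthest reach from its median; such a margin covers the correction alone and says nothing of how accurate either reaction energy is. On this step the coarser rule gives -46.8 kcal/mol against -47.1 kcal/mol computed: 0.3 kcal/mol apart, inside the coarser rule's margin of 2.0 kcal/mol. The class's rule yields -31.7 kcal/mol less 14.8 kcal/mol, that is -46.5 kcal/mol, and leaves 0.6 kcal/mol to the computed -47.1 kcal/mol: inside the class's margin of 0.6 kcal/mol; the nearer estimate is the coarser one.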